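Take the structures first, and see which groups sit where. Look at the reaction as drawn for the trifluoromethyl member: `O=c1o[cH:2][cH:9][c:6](-c2ccccc2)[cH:3]1.FC(F)(F)[C:4]#[CH:5]>>O=C1O[C@H:2]2[CH:9]=[C:6](c3ccccc3)[C@@H:3]1[CH:5]=[C:4]2C(F)(F)F`. The ring is `O=c1o[cH:2][cH:9][c:6](-c2ccccc2)[cH:3]1`, a six-membered lactone with C2 bonded to the ring oxygen, C3 bonded to the carbonyl carbon, and a phenyl group on C6. The alkyne partner here is `[CH:5]#[C:4]C(F)(F)F`, with the trifluoromethyl group on C4 and a hydrogen on C5. In the other member the partner is `[CH:5]#[CH:4]`, with hydrogen on both carbons. Which bonds must form? Two of them: C3-C5 and C2-C4. Where does the change sit, then? On C4 itself, an atom that takes on one of the new bonds.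

What would you expect from the structures alone? The forecaster reasoned that the ring oxygen would feed electron density into the diene. It reasoned that the ring should then act as the electron-rich partner. The forecaster argued that the trifluoromethyl group would lower the energy of the alkyne pi orbitals, and that this should tighten the main orbital interaction. The forecaster expected the trifluoromethyl alkyne to have the lower barrier, with that electronic activation outweighing any penalty from the size of the group.

Energies are given in electronic energy at ωB97M-V/def2-TZVP//B3LYP-D3(BJ)/def2-SVP in the gas phase, unless something else is named, and a barrier is counted from the separated molecules. The blind forecast that the trifluoromethyl member would have the lower barrier holds: the barrier in electronic energy above the separated molecules at ωB97M-V/def2-TZVP//B3LYP-D3(BJ)/def2-SVP in the gas phase for the trifluoromethyl member, 18.8 kcal/mol, is lower than that for the hydrogen member, 23.1 kcal/mol. On the size of the gap, the blind forecast of 3.0 kcal/mol for the gap by which the trifluoromethyl member would lie below the other, both barriers taken in electronic energy above the separated molecules at ωB97M-V/def2-TZVP//B3LYP-D3(BJ)/def2-SVP in the gas phase, came out 1.3 kcal/mol too small, which counts as a hit. Written as one difference between the members, the barrier in electronic energy above the separated molecules at ωB97M-V/def2-TZVP//B3LYP-D3(BJ)/def2-SVP in the gas phase of the trifluoromethyl member lies 4.3 kcal/mol below that of the hydrogen member.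

Now look inside each transition state. The bond orders are of Wiberg's kind, in the IAO basis and the charges are IAO charges, at B3LYP-D3(BJ)/def2-SVP. You changed a group on C4, so where do you look? At C4 itself, where the charge on C4 at the transition state of the trifluoromethyl member, -0.12 e, is more positive than that at the transition state of the hydrogen member, -0.20 e. Then go across the alkyne to C5, the other carbon that takes on a bond: the charge on C5 at the transition state of the trifluoromethyl member, -0.15 e, is more positive than that at the transition state of the hydrogen member, -0.18 e. Next come the two ring atoms and the two new bonds. How far has each bond come, and what charge do C3 and C2 carry? The two members are about the same in the share of its change in bond order that C3-C5 has made, the share of its change in bond order that C2-C4 has made, the charge on C3 and the charge on C2, all at the transition state. For the timing, at the transition state of the hydrogen member, C2-C4 and C3-C5 are about equally far along, and the transition state is early in both members.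

Where does the step end? At the bridged products, `O=C1O[C@H]2C=C(c3ccccc3)[C@@H]1C=C2C(F)(F)F` for the trifluoromethyl member and `O=C1O[C@H]2C=C[C@@H]1C(c1ccccc1)=C2` for the hydrogen member. The reaction energy in electronic energy between the separate, relaxed molecules of the two sides at ωB97M-V/def2-TZVP//B3LYP-D3(BJ)/def2-SVP in the gas phase for the hydrogen member, -40.1 kcal/mol, is higher than that for the trifluoromethyl member, -46.6 kcal/mol. Last, come back to the two barriers. The barrier in electronic energy above the separated molecules at B3LYP-D3(BJ)/def2-SVP in the gas phase for the hydrogen member, 18.9 kcal/mol, is higher than that for the trifluoromethyl member, 14.2 kcal/mol.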